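The reaction `C[C:2]1=[CH:4][C:1](=O)[C@:7]1(C)c1ccoc1>>C/[C:2]([CH:4]=[C:1]=O)=[C:7](\C)c1ccoc1` starts from a ring in which C1 bears a doubly bonded oxygen, C2 a methyl group, C4 a single hydrogen, and C7 a methyl group and a furan ring. As drawn, from left to right, this step is an electrocyclic ring opening of a cyclobutenone to a vinylketene. The ring of the reactant has four members: C1 is bonded to C4 and C7, and C2 is bonded to C4 and C7. Its carbon-carbon double bond lies between C2 and C4, and C4 is also bonded to the carbonyl carbon C1, so the double bond and the carbonyl group are conjugated. C7 is the one saturated ring carbon and bears no hydrogen. It has four different neighbours, namely C1, C2, a methyl carbon and a furan carbon, and it is drawn as a stereocentre. The furan ring is attached to C7 through a ring carbon that has no bond to the furan oxygen, and it takes part in none of the bond changes. The ring opens at C1-C7, the bond between the carbonyl carbon and the saturated carbon, which breaks. In the same step, C1-C4 rises to a double bond, C2-C7 rises to a double bond, and C4-C2 drops to a single bond. In the product `C/[C:2]([CH:4]=[C:1]=O)=[C:7](\C)c1ccoc1`, the furan is the one ring left. C1 now bears C4 and the oxygen as the central carbon of a ketene unit, and C7, now a doubly bonded carbon, bears its methyl group and the furan ring. The geometries come from B3LYP-D3(BJ)/def2-SVP; the barriers, electronic energies in the gas phase, count from the minimum at the reactant end of the path. +3.9 kcal/mol: by so much this step's barrier moves from B3LYP-D3(BJ)/def2-SVP, 27.3 kcal/mol, to ωB97M-V/def2-TZVP, 31.2 kcal/mol. For that change the class's median is +4.1 kcal/mol over 96 steps computed alike; eight of ten lie between +2.9 kcal/mol and +5.1 kcal/mol; this step lies inside that span. For a next step of this class computed alike: add the class's median to the barrier at B3LYP-D3(BJ)/def2-SVP and allow for 1.2 kcal/mol: in eight of ten or more of these steps the sum lay that near the barrier at ωB97M-V/def2-TZVP. On this step itself 27.3 kcal/mol with the median added gives 31.4 kcal/mol, 0.2 kcal/mol from the 31.2 kcal/mol at ωB97M-V/def2-TZVP: within that allowance; with nothing added the two barriers lie 3.9 kcal/mol apart; this step is one of the 96 steps counted.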